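`COc1cccc([C@H:1]2[CH:7]=[C:8](C(F)(F)F)[O:5]2)c1>>COc1cccc(/[CH:1]=[CH:7]/[C:8](C(F)(F)F)=[O:5])c1`

`C[Si](C)(C)[C@H:1]1[CH:7]=[C:8](C(F)(F)F)[O:5]1>>C[Si](C)(C)/[CH:1]=[CH:7]/[C:8](C(F)(F)F)=[O:5]`

The pair shown is made of two reactions of a single class: from left to right as drawn, a four-electron ring opening of a 2H-oxete each time.

The 3-methoxyphenyl member and the trimethylsilyl member share one skeleton. Each left-hand side is a four-membered ring of three carbon atoms and one oxygen atom, with a carbon-carbon double bond in the ring. Each right-hand side is an open-chain unsaturated trifluoromethyl ketone. In the ring of both members, O5 is bonded to C1 and to C8, C7 is bonded to C1, the double bond lies between C8 and C7, and the trifluoromethyl group stands on C8. In both members the O5-C1 bond breaks and the ring is gone. C7-C1 rises to a double bond, O5-C8 rises to a double bond, and C8-C7 drops to a single bond. The four atoms now form a chain in the sequence C1, C7, C8, O5, with O5 as a terminal carbonyl oxygen.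

The one group that is changed stands on C1, an atom whose bonds change: a 3-methoxyphenyl group in the 3-methoxyphenyl member, a trimethylsilyl group in the trimethylsilyl member. On the left-hand side C1 is the ring carbon that holds both this group and O5, and the group is bonded directly to an atom of the breaking bond. On the right-hand side the group stands on C1 at one end of the chain, next to C7, with C8 and O5 at the opposite end. In the 3-methoxyphenyl member the methoxy substituent lies on the aromatic ring, off the atoms whose bonds change.

A difference of 1.0 kcal/mol or less is too close to call; above that, the lower reaction energy is the more negative or less positive one; reactants and products keep their gas-phase structures, and the solvent model is applied to these in a single-point calculation; only the medium changes; the reaction energies stay electronic and at B3LYP-D3(BJ)/def2-SVP; for both members the reaction energy is taken between the reactant and the product, each at its lowest located minimum, right-hand side less left-hand side. Taken in the gas phase, the reaction energy is -32.8 kcal/mol in the 3-methoxyphenyl member's case and -27.7 kcal/mol in the trimethylsilyl member's; the two differ by 5.1 kcal/mol, with the 3-methoxyphenyl member the lower. In a conductor-like polarizable continuum model of toluene the reaction energy of the 3-methoxyphenyl member is -33.5 kcal/mol and that of the trimethylsilyl member -28.0 kcal/mol; the two differ by 5.5 kcal/mol, with the 3-methoxyphenyl member the lower. The difference, the trimethylsilyl member's reaction energy less the 3-methoxyphenyl member's, is what a formal exchange would cost or give: the trimethylsilyl member's reaction forwards together with the 3-methoxyphenyl member's backwards. The 3-methoxyphenyl member's reaction energy shifts by -0.7 kcal/mol between the gas phase and the conductor-like model of toluene; the trimethylsilyl member's shifts by -0.3 kcal/mol; that takes the difference from +5.1 kcal/mol to +5.5 kcal/mol: a change of 0.4 kcal/mol. Within the class (368 counted pairs from 264 reactions), the median sizes are 0.5 kcal/mol for the shift of a reaction energy and 0.3 kcal/mol for the change of a difference; in eight pairs out of ten the change stays at 0.6 kcal/mol or less; a lower member can be named in the gas phase in 303 pairs: in the conductor-like model of toluene the same member is lower in 295, the other in none, and the call is too close in 8; that count includes this pair. For one more pair from the class, estimate the difference in the conductor-like model of toluene by the one in the gas phase; eight times out of ten the two lie within 0.6 kcal/mol; the ranking is kept in 295 of 303 ranked pairs; for a single reaction energy the median shift is 0.5 kcal/mol, above the difference's 0.3 kcal/mol yet under two times that; agreement between the two settings is counted; the accuracy of the continuum model is a separate matter. This pair: a change of 0.4 kcal/mol in the difference, within the 0.6 kcal/mol that covers eight pairs in ten; the ranking is the same both times: the 3-methoxyphenyl member lies lower in the gas phase and in the conductor-like model of toluene.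

How often such an estimate holds was counted on some computed cases of the class; for further cases it may hold less often.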